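Question: how high is the barrier of the step `C/[N:9]=[CH:5]/[C:4](OC(F)(F)F)=[N+:7]=[N-:1]>>C[n:9]1[cH:5][c:4](OC(F)(F)F)[n:7][n:1]1`, and what does the top of that barrier look like?

The forecaster reasoned that the diazo terminus N1 would attack the imine nitrogen N9 and close the ring. As drawn, from left to right, this step is a ring closure of an alpha-diazoimine to a 1,2,3-triazole.

Read from the drawing, the methyl group sits on N9, N9 is doubly bonded to C5, and C5 is joined to C4. C4 carries the trifluoromethoxy group and the diazo unit, in which N7 stands between C4 and the terminal N1. In the product the same atoms make up one ring, with the methyl group still on N9, the trifluoromethoxy group still on C4 and the hydrogen still on C5. N9-N1 forms and nothing leaves, so the open chain closes on itself.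

The forecaster pictured the cost of this closure in two parts. It expected some of the cost to go into bringing N1 and N9 close to each other. It expected the rest to go into reorganising the pi system. The forecaster judged the effect of the trifluoromethoxy group on the barrier to be minor next to the intrinsic ease of the closure. It assumed that closures between a diazo terminus and an imine nitrogen are facile. It inferred a figure for the barrier from that ease. The forecaster argued that the step should be strongly exergonic because a stable neutral heterocycle would replace a high-energy diazo compound. It reasoned that so strong a driving force should place the transition state where the new bond is still long. The forecaster expected the forming N9-N1 bond at that point to stay far from its final length in the ring. It concluded that the transition state would be early.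

Now to the calculation. The path has a single stage, with a single imaginary frequency of 171i cm-1. For the energies that come next, unless something else is named, an energy here is a free energy (harmonic, 1 atm) at ωB97M-V/def2-TZVP on geometries from B3LYP-D3(BJ)/def2-SVP in the gas phase, and a barrier is counted from the minimum at the reactant end of the path.

The continuum media can be dealt with at once. Going from the gas phase to the SMD (solvation model based on density) continuum model of acetonitrile at B3LYP-D3(BJ)/def2-SVP, in electronic energy, moves the barrier, counted from the reactant at its lowest located minimum, by 0.8 kcal/mol, which counts as about the same. Next, going from the gas phase to the SMD (solvation model based on density) continuum model of toluene at B3LYP-D3(BJ)/def2-SVP, in electronic energy, moves the barrier, counted from the reactant at its lowest located minimum, by 0.7 kcal/mol, which counts as about the same.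

For the height of the climb itself, the barrier in free energy (harmonic, 1 atm) above the minimum at the reactant end of the path in the gas phase, always with the saddle point and the minima on both sides as optimised at B3LYP-D3(BJ)/def2-SVP, comes to 6.3 kcal/mol at B3LYP-D3(BJ)/def2-SVP, 7.4 kcal/mol at B3LYP-D3(BJ)/def2-TZVP, 8.8 kcal/mol at M06-2X/6-31G(d), 6.3 kcal/mol at PBE0-D3(BJ)/def2-SVP and 8.2 kcal/mol at ωB97M-V/def2-TZVP. The blind forecast of 14.0 kcal/mol for the barrier in free energy (harmonic, 1 atm) above the minimum at the reactant end of the path at ωB97M-V/def2-TZVP//B3LYP-D3(BJ)/def2-SVP in the gas phase came out 5.8 kcal/mol too high. The step as a whole comes with a -29.6 kcal/mol reaction energy in free energy (harmonic, 1 atm) between the minima at the two ends of the path at ωB97M-V/def2-TZVP//B3LYP-D3(BJ)/def2-SVP in the gas phase.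

The geometry of the new bond is the next question, and its end point comes with N9-N1 measuring 1.34 Å at the product end of the path. The optimised saddle structure has N9-N1 measuring 2.40 Å at the transition state, and the forecast of 2.05 Å for N9-N1 came out 0.35 Å too short.

What remains is the electronic picture at the top of the barrier. The charges are IAO charges and the bond orders are of Wiberg's kind, in the IAO basis, at B3LYP-D3(BJ)/def2-SVP. The attacked nitrogen has -0.29 e on N9 at the reactant end of the path, set beside -0.27 e on N9 at the transition state. The attacking terminus has -0.05 e on N1 at the reactant end of the path, set beside -0.03 e on N1 at the transition state.

How far have the bonds come? The new link shows a bond order of 0.27 for N9-N1. The remaining bonds of the ring show a bond order of 1.14 for C5-C4, a bond order of 1.77 for N9-C5 and a bond order of 2.22 for N7-N1. N9-N1 has covered 16% of the way to its product bond order. The blind forecast that the transition state would be early holds: this is an early transition state.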